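Let us put the step on the board: `CS[C:4](=[S:6])[O:8][c:2]1ccc(-c2c(F)c(F)c(F)c(F)c2F)cc1>>CS[C:4]([S:6][c:2]1ccc(-c2c(F)c(F)c(F)c(F)c2F)cc1)=[O:8]`.

C2-S6 is the new bond we have to make, and C2-O8 is the bond we have to break. The ring carbon C2 leaves O8 and ends up on S6, and both of these atoms stay attached to C4. Around C4 the drawing changes as well: O8-C4 rises to a double bond and C4-S6 drops to a single bond. C4 keeps its methylthio group on both sides, and the pentafluorophenyl group stays para to the atom that carries the migrating ring.

As drawn, from left to right, this step is a 1,3 shift of an aryl group from oxygen to sulfur in O-aryl thiono compounds.

We locate the saddle point and the minima on both sides at B3LYP-D3(BJ)/def2-SVP in the gas phase, and every other level on our board is a single point on those geometries. How high is the barrier for this shift? What is the reaction energy? And how far does each number differ from level to level, with this saddle point held as it is?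

Let us fix the convention for our numbers: unless something else is named, an energy here is an electronic energy at B3LYP-D3(BJ)/def2-SVP in the gas phase and a barrier is counted from the reactant at its lowest located minimum. We begin where the geometries were found, and the calculation gives a 39.3 kcal/mol barrier at B3LYP-D3(BJ)/def2-SVP in the gas phase, in electronic energy, above the reactant at its lowest located minimum. For the far end of the step we have a reaction energy of -13.4 kcal/mol at B3LYP-D3(BJ)/def2-SVP in the gas phase, in electronic energy, between the reactant and the product, each at its lowest located minimum.

Now the single points, one at a time. The first of them brings a 39.5 kcal/mol barrier at B3LYP/def2-SVP//B3LYP-D3(BJ)/def2-SVP in the gas phase, in electronic energy, above the reactant at its lowest located minimum. Its companion for the product is a reaction energy of -13.3 kcal/mol at B3LYP/def2-SVP//B3LYP-D3(BJ)/def2-SVP in the gas phase, in electronic energy, between the reactant and the product, each at its lowest located minimum. Let us write the shift beside it: from B3LYP-D3(BJ)/def2-SVP to B3LYP/def2-SVP//B3LYP-D3(BJ)/def2-SVP the barrier, counted from the reactant at its lowest located minimum, moves by 0.2 kcal/mol: the two values count as about the same; both barriers are in electronic energy in the gas phase.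

The remaining three levels share one functional and differ in basis set, and we take them in turn. What does the first basis set say about the saddle point? We find a 44.3 kcal/mol barrier at M06-2X/6-31G(d)//B3LYP-D3(BJ)/def2-SVP in the gas phase, in electronic energy, above the reactant at its lowest located minimum. The product stands at a reaction energy of -11.6 kcal/mol at M06-2X/6-31G(d)//B3LYP-D3(BJ)/def2-SVP in the gas phase, in electronic energy, between the reactant and the product, each at its lowest located minimum. From B3LYP-D3(BJ)/def2-SVP to M06-2X/6-31G(d)//B3LYP-D3(BJ)/def2-SVP the barrier, counted from the reactant at its lowest located minimum, rises by 5.0 kcal/mol; both barriers are in electronic energy in the gas phase.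

We go on to the second basis set, and there the saddle point comes out with a 42.5 kcal/mol barrier at M06-2X/6-311+G(d,p)//B3LYP-D3(BJ)/def2-SVP in the gas phase, in electronic energy, above the reactant at its lowest located minimum. The product entry reads as a reaction energy of -13.6 kcal/mol at M06-2X/6-311+G(d,p)//B3LYP-D3(BJ)/def2-SVP in the gas phase, in electronic energy, between the reactant and the product, each at its lowest located minimum. From B3LYP-D3(BJ)/def2-SVP to M06-2X/6-311+G(d,p)//B3LYP-D3(BJ)/def2-SVP the barrier, counted from the reactant at its lowest located minimum, rises by 3.2 kcal/mol; both barriers are in electronic energy in the gas phase.

The third basis set completes the board. For the saddle point we write down a 43.0 kcal/mol barrier at M06-2X/def2-TZVP//B3LYP-D3(BJ)/def2-SVP in the gas phase, in electronic energy, above the reactant at its lowest located minimum. For the product we write down a reaction energy of -13.6 kcal/mol at M06-2X/def2-TZVP//B3LYP-D3(BJ)/def2-SVP in the gas phase, in electronic energy, between the reactant and the product, each at its lowest located minimum. From B3LYP-D3(BJ)/def2-SVP to M06-2X/def2-TZVP//B3LYP-D3(BJ)/def2-SVP the barrier, counted from the reactant at its lowest located minimum, rises by 3.7 kcal/mol; both barriers are in electronic energy in the gas phase.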